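The forecaster thought of a carbon on the move when it saw `C/[CH:1]=[CH:8]/[C:9](=O)[C:4](=O)O>>C[CH:1]([C:4](=O)O)[CH:8]=[C:9]=O`. On the left, the carboxyl carbon C4 is bonded to the carbonyl carbon C9, C9 is bonded to C8, and C8 is joined by a double bond to C1, which bears the methyl group. On the right, C4 is bonded to C1, and C8 and C9 are the two carbons of a ketene. C4-C1 forms and C4-C9 breaks, while C9-C8 rises to a double bond and C8-C1 drops to a single bond. No hydrogen moves.

What kind of event is this? The forecaster reasoned that C4 would shift along the three-carbon frame, from one end to the other. It pictured a ring of four atoms, with C4 bridging C1 and C9 and with C8 between them.

What should such a shift cost? The forecaster argued that a ring of four atoms would give the shift no orbital help. It reasoned that C4 would be a poor partner for C1, being trigonal and carrying two oxygens. The ketene taking shape was expected to be too stiff to ease the saddle point much. The carbonyl oxygen on C9 might loosen the breaking bond somewhat, and the methyl group on C1 should help a little. The forecaster concluded that the barrier should stand well above that of any ordinary pericyclic step.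

What should the saddle point look like? The forecaster expected both changing bonds to be long there and close to each other in length. It reasoned that C4 would shuttle between two trigonal ends through a bridge of symmetric look. The forming bond should be slightly longer than the breaking one. The forecaster concluded that the transition state should be central.

Now to the calculation, and to the height of the climb. Throughout, the level is B3LYP-D3(BJ)/def2-SVP in the gas phase and the energies are given in electronic energy, unless something else is named; a barrier is counted from the minimum at the reactant end of the path. The path has a single stage. The climb comes out as a barrier of 72.7 kcal/mol in electronic energy above the minimum at the reactant end of the path at B3LYP-D3(BJ)/def2-SVP in the gas phase. The blind forecast of 55.0 kcal/mol for the barrier in electronic energy above the minimum at the reactant end of the path at B3LYP-D3(BJ)/def2-SVP in the gas phase came out 17.7 kcal/mol too low.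

What separates the two ends of the path? Here the calculation gives a reaction energy of 1.5 kcal/mol in electronic energy between the minima at the two ends of the path at B3LYP-D3(BJ)/def2-SVP in the gas phase.

How long is the bond that must break? The optimised structures have C4-C9 measuring 1.55 Å at the reactant end of the path and C4-C9 measuring 2.08 Å at the transition state. For this bond, the forecast of 2.05 Å for C4-C9 came out 0.03 Å too short, which counts as a hit.

And the new bond? The optimised saddle point has C4-C1 measuring 2.17 Å, and the path ends with C4-C1 measuring 1.52 Å at the product end of the path. The blind forecast of 2.20 Å for C4-C1 at the transition state came out 0.03 Å too long, which counts as a hit. Set side by side, C4-C9 at the transition state, 2.08 Å, is shorter than C4-C1, 2.17 Å.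

What motion carries the molecule across the saddle point? The calculation finds a single imaginary frequency of 915i cm-1. C4-C9 makes up 69% of the stretching of the two forming and breaking bonds in the imaginary mode, and C4-C1 makes up 31% of the stretching of the two forming and breaking bonds in the imaginary mode.

Next come the charges and the bond orders, where the bond orders are of Wiberg's kind, in the IAO basis and the charges are IAO charges. The migrating carbon has 0.48 e on C4 at the reactant end of the path and 0.36 e on C4 at the transition state. Its old partner has 0.31 e on C9 at the reactant end of the path and 0.37 e on C9 at the transition state. Its new partner has -0.06 e on C1 at the reactant end of the path and -0.01 e on C1 at the transition state.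

How far have the bonds come at the saddle point? The two bonds to the migrating carbon show a C4-C1 bond order of 0.35 and a C4-C9 bond order of 0.35. The frame shows a C9-C8 bond order of 1.45 and a C8-C1 bond order of 1.29. C4-C1 has made 37% of its change in bond order, and C4-C9 has made 61% of its change in bond order. On average the two forming and breaking bonds stand at 49% of their change in bond order. As to the look of the saddle point, the blind forecast that the transition state would be central holds: this is a central transition state.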